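`O=[c:3]1[o:1][n:4][c:7](-[c:2]2ccccc2-c2ccncc2)[o:5]1`

C7 is the ring carbon with the substituent: it carries a benzene ring through C2, and the carbon next to C2 on that benzene ring carries a pyridine ring, attached at the position opposite the pyridine nitrogen. C2 itself bears no hydrogen. C3 carries an exocyclic carbonyl oxygen, and N4 has no substituent at all. The reaction as drawn: `O=[c:3]1[o:1][n:4][c:7](-[c:2]2ccccc2-c2ccncc2)[o:5]1>>O=[C:3]=[O:1].c1cc[c:2]([N:4]=[C:7]=[O:5])c(-c2ccncc2)c1`. As drawn, from left to right, this step is a loss of carbon dioxide from a dioxazolone to an isocyanate (the Lossen type).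

The reactant, `O=[c:3]1[o:1][n:4][c:7](-[c:2]2ccccc2-c2ccncc2)[o:5]1`, is a five-membered ring of two carbons, two oxygens and one nitrogen. Going round it, C3 is bonded to O1, O1 to N4, N4 to C7 by the ring's double bond, C7 to O5, and O5 to C3. On the right stand two molecules: carbon dioxide, `O=C=O`, and the aryl isocyanate `O=C=Nc1ccccc1-c1ccncc1`.

One bond is new on the product side, C2-N4, and three are gone: C2-C7, N4-O1 and C3-O5. C2 passes from C7 to N4. O1-C3 rises to a double bond, and C3 leaves as the carbon of carbon dioxide, flanked by O1 and its carbonyl oxygen. C7-O5 rises to a double bond as well. O1 and O5 each have two neighbours in the reactant and one in the products. In the isocyanate, C7 has N4 and O5 as its two neighbours, N4 has C2 and C7, and the nitrogen on C2 stands ortho to the pyridine ring.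

The two levels differ in how the energy is computed, not in the structures: the geometries are those of B3LYP-D3(BJ)/def2-SVP; the comparison is of electronic energies in the gas phase; each reaction energy is taken between the separate, relaxed molecules of the two sides. This step's reaction energy is -44.4 kcal/mol at B3LYP-D3(BJ)/def2-SVP and -40.7 kcal/mol at ωB97M-V/def2-TZVP: a shift of +3.7 kcal/mol. Among the 256 steps counted for this class, the median shift is +3.1 kcal/mol and eight of ten fall between +2.8 kcal/mol and +3.5 kcal/mol; this step, one of those counted, lies over that span. For a further step in this class, add 3.1 kcal/mol to the value at B3LYP-D3(BJ)/def2-SVP, and the result estimates that step's reaction energy at ωB97M-V/def2-TZVP; 0.4 kcal/mol is the margin, as far as that span reaches from the median; what the margin covers is the shift's spread among the counted steps, not the error of either level. This step by the rule: -44.4 kcal/mol plus 3.1 kcal/mol comes to -41.3 kcal/mol; the calculation at ωB97M-V/def2-TZVP has -40.7 kcal/mol, a gap of 0.6 kcal/mol, outside the margin.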